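`C[C:3](C)=[CH2:2].[H]/N=[C:9](/C)[NH2:8]`

Notes to self on the four-membered ring: at the saddle point the reacting atoms C2, C3, N8 and C9 form a ring of four atoms, and every bond that changes lies in it.

The step itself is `C[C:3](C)=[CH2:2].[H]/N=[C:9](/C)[NH2:8]>>[H]/N=[C:9](/C)[CH2:2][C:3](C)(C)[NH2:8]`. The alkene `[CH2:2]=[C:3](C)C` brings the C3-C2 double bond, with two methyl groups on C3 and a bare methylene end at C2. The amidine `[H]/N=[C:9](/C)[NH2:8]` brings C9, which carries a methyl group, the imine nitrogen and the amino nitrogen N8. Reading the drawn structures: C9-C2 forms, N8-C3 forms, and C9-N8 breaks. C3-C2 drops to a single bond. In effect the alkene is slotted in between C9 and N8, and the product `[H]/N=C(/C)CC(C)(C)N` has the amino group on the carbon with the two methyls and the imine carbon on the methylene. The imine part of the amidine is drawn the same on both sides.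

The saddle point and the minima on both sides were optimised at B3LYP-D3(BJ)/def2-SVP in the gas phase; every other level is a single point on those structures.

Questions to keep open. How high is the barrier for this four-atom exchange? What does each of the other levels give for it? Which way does each shift against the geometry's own level go, and by how much?

Convention, said once: energies are given in electronic energy at B3LYP-D3(BJ)/def2-SVP in the gas phase, unless something else is named, and a barrier is counted from the separated molecules.

For the barriers, on the geometries optimised at B3LYP-D3(BJ)/def2-SVP, the saddle point's and those of the minima on both sides, the barrier in electronic energy above the separated molecules in the gas phase comes to 59.0 kcal/mol at B3LYP-D3(BJ)/def2-SVP, 63.6 kcal/mol at M06-2X/def2-TZVP and 62.8 kcal/mol at ωB97M-V/def2-TZVP.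

Now the shifts, same order of levels. For the first of the two single-point levels, going from B3LYP-D3(BJ)/def2-SVP to M06-2X/def2-TZVP//B3LYP-D3(BJ)/def2-SVP, in electronic energy in the gas phase, raises the barrier, counted from the separated molecules, by 4.5 kcal/mol. For the second, going from B3LYP-D3(BJ)/def2-SVP to ωB97M-V/def2-TZVP//B3LYP-D3(BJ)/def2-SVP, in electronic energy in the gas phase, raises the barrier, counted from the separated molecules, by 3.7 kcal/mol.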